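Start with what the drawing shows. The reactant `C1=NC[CH2:7][O:1]1` is a five-membered ring. C7 is a methylene carbon that carries H7a and H7b; on one side it is bonded to the ring oxygen O1, on the other to a second methylene carbon, which leads on to the ring nitrogen. Beyond O1 sits the carbon that is doubly bonded to that nitrogen.

What has to happen? In `C1=NC[CH2:7][O:1]1>>C1=NC[C-:7]=[O+:1]1.[H][H]` both hydrogens leave the same carbon. C7-H7b breaks, C7-H7a breaks, and H7b-H7a forms, so a hydrogen molecule, `[H][H]`, departs. What remains is `C1=NC[C-:7]=[O+:1]1`, drawn with a negative formal charge on C7 and a positive one on O1, and C7-O1 rises to a double bond in the drawing. At the saddle point C7, H7a and H7b make up a three-membered ring of reacting atoms, and O1 stands outside that ring.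

A sceptic asks what a barrier means before asking how high it is. From which point is it counted, in which kind of energy, and on whose geometries? The convention is this: barriers are counted from the minimum at the reactant end of the path; unless something else is named they are given in electronic energy, in the gas phase, at B3LYP-D3(BJ)/def2-SVP. The saddle point and the minima on both sides were optimised at that level, and every other level is a single point on those structures.

How high is the climb out of the reactant, then? For the geometry's own level the calculation finds an 89.9 kcal/mol barrier in electronic energy above the minimum at the reactant end of the path at B3LYP-D3(BJ)/def2-SVP in the gas phase. And where does the path end? Its far minimum corresponds to a reaction energy in electronic energy between the minima at the two ends of the path at B3LYP-D3(BJ)/def2-SVP in the gas phase that comes to 77.6 kcal/mol.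

What is left of these numbers once the dispersion term is taken away? Computed that way, the step has a 90.6 kcal/mol barrier in electronic energy above the minimum at the reactant end of the path at B3LYP/def2-SVP//B3LYP-D3(BJ)/def2-SVP in the gas phase. As for the size of the term's effect, at B3LYP-D3(BJ)/def2-SVP, in electronic energy, the D3(BJ) dispersion term moves the barrier, counted from the minimum at the reactant end of the path, by 0.7 kcal/mol, which counts as about the same. The same treatment yields a reaction energy in electronic energy between the minima at the two ends of the path at B3LYP/def2-SVP//B3LYP-D3(BJ)/def2-SVP in the gas phase that comes to 77.2 kcal/mol.

What does the third level say of the same saddle point? Here the result is a 92.5 kcal/mol barrier in electronic energy above the minimum at the reactant end of the path at ωB97M-V/def2-TZVP//B3LYP-D3(BJ)/def2-SVP in the gas phase. Its energy balance is a reaction energy in electronic energy between the minima at the two ends of the path at ωB97M-V/def2-TZVP//B3LYP-D3(BJ)/def2-SVP in the gas phase that comes to 74.5 kcal/mol. Set against the starting level, going from B3LYP-D3(BJ)/def2-SVP to ωB97M-V/def2-TZVP//B3LYP-D3(BJ)/def2-SVP, in electronic energy in the gas phase, raises the barrier, counted from the minimum at the reactant end of the path, by 2.7 kcal/mol.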